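From `C/[N:7]=[N+:9](\C)[N-:6]C1CCC1.Cl[C:1]#[CH:5]>>C[N:7]1[N:9](C)[N:6](C2CCC2)[CH:5]=[C:1]1Cl`, the bonds to make are N7-C1 and N6-C5, and none has to break outright. The step drawn here, read from left to right, is a 1,3-dipolar cycloaddition of an azimine to an alkyne. The azimine is an open chain of three nitrogens: N7 carries a methyl group and is double-bonded to N9, N9 carries a second methyl group and the formal plus charge, and N6 carries the formal minus charge and a cyclobutyl group. The alkyne is a two-carbon molecule with the triple bond C1-C5, where C1 bears chlorine and C5 bears hydrogen. N7, the methyl-bearing end of the chain, bonds to the chlorine-bearing C1, and N6, the cyclobutyl-bearing end, bonds to C5. N7-N9 drops to a single bond, and C1-C5 is drawn double in the product. That product is a five-membered ring with no formal charges drawn, and its one double bond lies between the two carbons. Every barrier here is an electronic energy at B3LYP-D3(BJ)/def2-SVP; barriers are heights above the separated molecules; the geometries are those optimised in the gas phase, and a solvent model enters by single-point energies on them. In the gas phase this step's barrier is 11.3 kcal/mol; in a conductor-like polarizable continuum model of acetonitrile it is 14.1 kcal/mol, a shift of +2.8 kcal/mol with the change of medium. Across the 406 steps counted in this class, the barrier shifts by a median of +3.6 kcal/mol, in eight of ten steps by +1.4 kcal/mol to +5.9 kcal/mol; this step belongs to those counted and lies within that span. If a further step of this class is in question, the class's rule gives that step's barrier in the conductor-like model of acetonitrile as the one in the gas phase plus 3.6 kcal/mol, in most cases within 2.3 kcal/mol, the span's greatest distance from the median; no error of a continuum model is in that margin, only the spread of the shift; with 2.3 kcal/mol of margin on 3.6 kcal/mol, eight cases of ten share the sign of the shift, while its size runs from +1.4 kcal/mol to +5.9 kcal/mol. This step's barrier by the rule is 11.3 kcal/mol plus 3.6 kcal/mol, which is 14.9 kcal/mol, while the conductor-like model of acetonitrile gives 14.1 kcal/mol, a distance of 0.8 kcal/mol, inside the margin; the barrier in the gas phase, left as it is, lies 2.8 kcal/mol from the value computed in the conductor-like model of acetonitrile.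

How often such an estimate holds was counted on some computed cases of the class; for further cases it may hold less often.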